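`COC[C:4](=[O:8])[Si:5](C)(C)C`

Let us start with what is on the board. C4 is a carbonyl carbon: it carries O8 through a double bond, a trimethylsilyl group through Si5, and a methoxymethyl group. O8 has no other neighbour. Here is the step as we draw it: `COC[C:4](=[O:8])[Si:5](C)(C)C>>COC[C:4][O:8][Si:5](C)(C)C`.

As drawn, from left to right, this step is a 1,2-shift of silicon from carbon to oxygen in an acylsilane.

Reading across the arrow, the Si5-O8 bond forms and the Si5-C4 bond breaks. C4-O8 drops to a single bond. On the right, C4 keeps two neighbours, the methoxymethyl group and O8, while O8 now links C4 to the silicon.

We have the saddle point and the minima on both sides optimised at B3LYP-D3(BJ)/def2-SVP, and every other level we discuss is a single point on those geometries. So we have some questions for the board. How high is the saddle point above the reactant? How far does that number differ from level to level? And what separates the two sides of the arrow?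

Unless something else is named, an energy here is an electronic energy at B3LYP-D3(BJ)/def2-SVP in the gas phase, and a barrier is counted from the reactant at its lowest located minimum.

Our starting figure is a barrier in electronic energy above the reactant at its lowest located minimum at B3LYP-D3(BJ)/def2-SVP in the gas phase that comes to 39.7 kcal/mol. We write up the other levels one at a time, keeping each functional's basis sets side by side. Next on the board is a barrier in electronic energy above the reactant at its lowest located minimum at B3LYP-D3(BJ)/def2-TZVP//B3LYP-D3(BJ)/def2-SVP in the gas phase that comes to 35.6 kcal/mol. Now we turn to a new name and find a barrier in electronic energy above the reactant at its lowest located minimum at M06-2X/6-31G(d)//B3LYP-D3(BJ)/def2-SVP in the gas phase that comes to 35.1 kcal/mol. Its partner entry is a barrier in electronic energy above the reactant at its lowest located minimum at M06-2X/def2-TZVP//B3LYP-D3(BJ)/def2-SVP in the gas phase that comes to 32.4 kcal/mol. The last column holds a barrier in electronic energy above the reactant at its lowest located minimum at PBE0-D3(BJ)/def2-SVP//B3LYP-D3(BJ)/def2-SVP in the gas phase that comes to 38.9 kcal/mol.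

Now the two ends of the arrow, in the same order of levels. We start with a reaction energy of 31.5 kcal/mol in electronic energy between the separate, relaxed molecules of the two sides at B3LYP-D3(BJ)/def2-SVP in the gas phase. Then comes a reaction energy of 27.5 kcal/mol in electronic energy between the separate, relaxed molecules of the two sides at B3LYP-D3(BJ)/def2-TZVP//B3LYP-D3(BJ)/def2-SVP in the gas phase. The next line has a reaction energy of 28.1 kcal/mol in electronic energy between the separate, relaxed molecules of the two sides at M06-2X/6-31G(d)//B3LYP-D3(BJ)/def2-SVP in the gas phase. After it we write a reaction energy of 24.0 kcal/mol in electronic energy between the separate, relaxed molecules of the two sides at M06-2X/def2-TZVP//B3LYP-D3(BJ)/def2-SVP in the gas phase. We close this column with a reaction energy of 33.3 kcal/mol in electronic energy between the separate, relaxed molecules of the two sides at PBE0-D3(BJ)/def2-SVP//B3LYP-D3(BJ)/def2-SVP in the gas phase.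

What remains is to set each barrier against the one at the level of the geometry, going down the same list. Taking the entry beneath our starting figure, in electronic energy in the gas phase, the change from B3LYP-D3(BJ)/def2-SVP to B3LYP-D3(BJ)/def2-TZVP//B3LYP-D3(BJ)/def2-SVP lowers the barrier, counted from the reactant at its lowest located minimum, by 4.1 kcal/mol. For the next line on the board, in electronic energy in the gas phase, the change from B3LYP-D3(BJ)/def2-SVP to M06-2X/6-31G(d)//B3LYP-D3(BJ)/def2-SVP lowers the barrier, counted from the reactant at its lowest located minimum, by 4.6 kcal/mol. With the basis set changed on that line, in electronic energy in the gas phase, the change from B3LYP-D3(BJ)/def2-SVP to M06-2X/def2-TZVP//B3LYP-D3(BJ)/def2-SVP lowers the barrier, counted from the reactant at its lowest located minimum, by 7.3 kcal/mol. And for the last column, in electronic energy in the gas phase, the change from B3LYP-D3(BJ)/def2-SVP to PBE0-D3(BJ)/def2-SVP//B3LYP-D3(BJ)/def2-SVP moves the barrier, counted from the reactant at its lowest located minimum, by 0.8 kcal/mol, which counts as about the same.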